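Student: How high is the barrier when two hydrogen atoms pass at once from `CC(O)O` to `C=C(C)C`, and how closely can that be told from the drawings alone?

Tutor: Let us begin with what the forecaster could see, and what not. It had the drawn structures of both sides, the bonds that change, and the level and medium of the calculation. It had no energy, no distance and no bond order. You can follow along on the labelled reaction, `C[C:6](C)=[CH2:2].O[CH:9](O)[CH3:3]>>O[C:9](O)=[CH2:3].C[CH:6](C)[CH3:2]`. To fix the names, partner A is `[CH3:3][CH:9](O)O`, which bears C3, H9, H3 and C9, and partner B is `[CH2:2]=[C:6](C)C`, which bears C2 and C6.

Now read the drawing. C9 carries two hydroxyl groups and the hydrogen H9. Its neighbour C3 is a methyl carbon and carries H3. On the other molecule, C6 bears two methyl groups and is doubly bonded to the methylene carbon C2. C9-H9 breaks and C3-H3 breaks. H9-C6 forms and H3-C2 forms. C9-C3 rises to a double bond, and C6-C2 drops to a single bond. At the transition state the reacting atoms form a ring of six atoms.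

From that much the forecaster reasoned toward a barrier. It reasoned that two strong bonds from carbon to hydrogen would have to be stretched at once, and that this should make the step costly. The forecaster thought that the two hydroxyl groups on C9 would help the release of H9, and that they would stabilise the new double bond. The forecaster judged that the two methyl groups on C6 would push the barrier up slightly. It expected the overall energy change to be near zero or mildly negative, and it concluded that the transition state should therefore lie midway between the two sides. For the geometry it expected C3-H3 to be clearly stretched, and it expected H9-C6 to be still long where H9 arrives next to the two methyl groups.

Now to the calculation, geometry before energy. In partner A the optimised starting structure has a C3-H3 distance of 1.10 Å at the reactant end of the path. The saddle point shows a C3-H3 distance of 1.43 Å at the transition state. For this breaking bond, the forecast of 1.40 Å for C3-H3 is 0.03 Å shorter than the calculated value and counts as a hit. Its companion is found with a C9-H9 distance of 1.32 Å. On the side of partner B, where the new bonds appear, the same structure has an H3-C2 distance of 1.35 Å and an H9-C6 distance of 1.37 Å. The forecast of 1.48 Å for H9-C6 is 0.11 Å longer than the calculated value and counts as a hit.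

The vibration that carries the system across the saddle point has a single imaginary frequency of 1665i cm-1.

You asked about the height, and an energy needs a convention. Here the level is ωB97M-V/def2-TZVP//B3LYP-D3(BJ)/def2-SVP in the gas phase and the energies are given in electronic energy, unless something else is named; a barrier is counted from the separated molecules. What comes back to the system overall is a -1.1 kcal/mol reaction energy in electronic energy between the separate, relaxed molecules of the two sides at ωB97M-V/def2-TZVP//B3LYP-D3(BJ)/def2-SVP in the gas phase. It also helps to see what the climb is made of at the level of the geometry: the 57.1 kcal/mol of electronic energy to distort partner A, the 18.2 kcal/mol of electronic energy to distort partner B and the electronic interaction energy of -27.0 kcal/mol between them add up to the barrier of 48.3 kcal/mol in electronic energy above the separated molecules at B3LYP-D3(BJ)/def2-SVP in the gas phase. With the larger basis set, one functional yields a barrier of 58.2 kcal/mol in electronic energy above the separated molecules at M06-2X/def2-TZVP//B3LYP-D3(BJ)/def2-SVP in the gas phase. The value that answers your question is a barrier of 58.1 kcal/mol in electronic energy above the separated molecules at ωB97M-V/def2-TZVP//B3LYP-D3(BJ)/def2-SVP in the gas phase. Set against that number, the blind forecast of 46.0 kcal/mol for the barrier in electronic energy above the separated molecules at ωB97M-V/def2-TZVP//B3LYP-D3(BJ)/def2-SVP in the gas phase lies 12.1 kcal/mol under the calculated value.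

What remains is where on the way from one side to the other the saddle point stands. That is read from bond orders, and the charges are IAO charges and the bond orders are of Wiberg's kind, in the IAO basis, at B3LYP-D3(BJ)/def2-SVP. In this measure, C9-H9 has made 47% of its change in bond order at the transition state, and C3-H3 has made 54% of its change in bond order. For the two new bonds, H9-C6 has made 47% of its change in bond order, and H3-C2 has made 53% of its change in bond order. Over the whole set, on average the four forming and breaking bonds stand at 50% of their change in bond order. On the position of the saddle point, the blind forecast that the transition state would be central holds: the transition state is central.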